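In `c1ccc([C:4]#[N+:6][S-:8])cc1.C/[CH:9]=[CH:1]/CC#N>>C[C@@H:9]1[C:4](c2ccccc2)=[N:6][S:8][C@H:1]1CC#N`, a phenyl group sits on C4 and a methyl group on C9, while C1 carries a cyanomethyl group. N6 and S8 have no substituent, and S8 bears a formal negative charge beside a positively charged N6.

The step drawn here, read from left to right, is a 1,3-dipolar cycloaddition of a nitrile sulfide to an alkene.

Two new bonds form, C4-C9 and S8-C1. C9-C1 drops to a single bond, and C4-N6, drawn triple on the left, is drawn double on the right. The product holds a five-membered ring.

How high should the climb be? From the structures alone, the dipole would be quite reactive. The forecaster reasoned that a large, polarisable sulfur would form a long, soft bond at the saddle point, and that bending the linear dipole would cost little. An unactivated alkene with a substituent on each carbon should raise the barrier somewhat. The cyano group was expected to pull only weakly from its place one carbon away from C1. The methyl group on C9 was expected to donate and hinder mildly.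

And how much energy should the step release? The forecaster reasoned that two pi bonds would give way to two sigma bonds as the high-energy dipole would be consumed. It expected an exothermic step, though the weak new sulfur-carbon bond should temper the gain.

What follows is electronic energy at ωB97M-V/def2-TZVP on geometries from B3LYP-D3(BJ)/def2-SVP in the gas phase, with each barrier counted from the separated molecules, wherever nothing else is named. For the step at hand the calculation finds a barrier of 8.2 kcal/mol above the separated molecules, in electronic energy at ωB97M-V/def2-TZVP//B3LYP-D3(BJ)/def2-SVP in the gas phase. The blind forecast of 16.0 kcal/mol for the barrier in electronic energy above the separated molecules at ωB97M-V/def2-TZVP//B3LYP-D3(BJ)/def2-SVP in the gas phase was 7.8 kcal/mol too high.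

From where else can the climb be counted? The two partners also form a complex at the reactant end of the path. From that complex, the climb comes out as a barrier of 17.6 kcal/mol above the complex of the two partners, in electronic energy at ωB97M-V/def2-TZVP//B3LYP-D3(BJ)/def2-SVP in the gas phase.

How far apart do the two zeros lie? Counted from the complex of the two partners the barrier in electronic energy at B3LYP-D3(BJ)/def2-SVP in the gas phase is 11.5 kcal/mol higher than counted from the separated molecules. The depth of the complex is no sharp number here: in a double-zeta basis close partners borrow each other's basis functions, and that lowers both the complex and the transition state by a few kcal/mol against the separated molecules.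

What do other levels make of the same geometries? The barrier in electronic energy above the separated molecules in the gas phase, always with the saddle point and the minima on both sides as optimised at B3LYP-D3(BJ)/def2-SVP, comes to 4.1 kcal/mol at B3LYP-D3(BJ)/def2-SVP, 16.4 kcal/mol at B3LYP/6-31G(d), 9.4 kcal/mol at ωB97X-D/6-311+G(d,p), 7.6 kcal/mol at ωB97X-D/def2-SVP and 8.2 kcal/mol at ωB97M-V/def2-TZVP. Three of these can also be put as shifts from the geometry's own level. In one case, going from B3LYP-D3(BJ)/def2-SVP to ωB97X-D/def2-SVP//B3LYP-D3(BJ)/def2-SVP, in electronic energy in the gas phase, raises the barrier, counted from the separated molecules, by 3.5 kcal/mol. In another, going from B3LYP-D3(BJ)/def2-SVP to ωB97X-D/6-311+G(d,p)//B3LYP-D3(BJ)/def2-SVP, in electronic energy in the gas phase, raises the barrier, counted from the separated molecules, by 5.3 kcal/mol. In the third, going from B3LYP-D3(BJ)/def2-SVP to B3LYP/6-31G(d)//B3LYP-D3(BJ)/def2-SVP, in electronic energy in the gas phase, raises the barrier, counted from the separated molecules, by 12.3 kcal/mol.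

Where does the step lead? The path ends with a reaction energy that comes to -41.0 kcal/mol between the minima at the two ends of the path, in electronic energy at ωB97M-V/def2-TZVP//B3LYP-D3(BJ)/def2-SVP in the gas phase. The same path also shows a reaction energy that comes to -31.1 kcal/mol between the minima at the two ends of the path, in electronic energy at B3LYP-D3(BJ)/def2-SVP in the gas phase. The two sides show a reaction energy that comes to -52.2 kcal/mol between the separate, relaxed molecules of the two sides, in electronic energy at ωB97M-V/def2-TZVP//B3LYP-D3(BJ)/def2-SVP in the gas phase. The blind forecast of -45.0 kcal/mol for the reaction energy in electronic energy between the separate, relaxed molecules of the two sides at ωB97M-V/def2-TZVP//B3LYP-D3(BJ)/def2-SVP in the gas phase was 7.2 kcal/mol too high.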